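Notes to self on `Cc1cc(C)c(O)[nH]1` going to `CC1=CC2(C)NC12O`, labelled as `C[c:6]1[cH:1][c:4](C)[nH][c:3]1O>>C[C:6]1=[CH:1][C:4]2(C)N[C:3]12O`.

What sits where. The reactant is a five-membered ring of four carbons and one nitrogen, and the nitrogen carries a hydrogen. C3 and C4 are the two ring carbons next to that nitrogen. C3 bears the hydroxyl group, C4 bears a methyl group. C6 is joined to C3 and bears the other methyl group. C1 lies between C6 and C4 and carries only a hydrogen.

What must happen. As drawn, only one bond is made: C3-C4 forms, across the ring. No bond is cut. With C3-C4 in place, C3, C4 and the nitrogen make a three-membered ring, and C3, C6, C1 and C4 make a four-membered ring. The two rings share the new bond. The product keeps one double bond in the ring, drawn between C6 and C1. At the transition state C3 and C4 form a ring of three atoms with the nitrogen, while the reacting atoms themselves, C3, C6, C1 and C4, form the four-membered ring.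

What one would expect from the structures alone. The forecaster reasoned that the reactant's delocalized ring would be given up for two small fused rings. It reasoned that the nitrogen lone pair would end up localized in the product. The hydroxyl and methyl groups at the ends of the new bond were expected to help only slightly against those costs. The step should therefore be strongly endothermic, with a barrier somewhat above the reaction energy. The forecaster argued that such an endothermic step should have a product-like transition state, with C3 and C4 already close when the energy crests. It pictured the barrier as a bit lower than for an all-carbon ring of the same type. The forecaster pictured one saddle point, and it expected no intermediate on the way.

Conventions, so I do not mix things up later: what follows is electronic energy at B3LYP-D3(BJ)/def2-SVP in the gas phase wherever nothing else is named, with each barrier counted from the minimum at the reactant end of the path. Also, the bond orders are of Wiberg's kind, in the IAO basis.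

Now along the path, watching the distance between C3 and C4. The point to look at is the crest itself, where the question is how close the two carbons stand. The calculation gives the following at the top: 33% into the stretch of the path in which the bonds change, the electronic energy at B3LYP-D3(BJ)/def2-SVP in the gas phase stands at 98.5 kcal/mol above the minimum at the reactant end of the path; C3-C4 is 1.91 Å long (bond order 0.39). On the position of the crest: the blind forecast that the transition state would be late does not hold: judged by how far the bond changes have come, the transition state is early.

Height next. For the climb the calculation gives a barrier of 98.5 kcal/mol in electronic energy above the minimum at the reactant end of the path at B3LYP-D3(BJ)/def2-SVP in the gas phase. On the same geometries, the second functional gives a barrier of 96.3 kcal/mol in electronic energy above the minimum at the reactant end of the path at ωB97M-V/def2-TZVP//B3LYP-D3(BJ)/def2-SVP in the gas phase. On the height: the blind forecast of 62.0 kcal/mol for the barrier in electronic energy above the minimum at the reactant end of the path at B3LYP-D3(BJ)/def2-SVP in the gas phase came out 36.5 kcal/mol too low.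

Past the crest, keep watching the same pair of carbons, now on the product side of the stretch. There the calculation gives this state of the molecule: 78% into the stretch of the path in which the bonds change, the electronic energy at B3LYP-D3(BJ)/def2-SVP in the gas phase stands at 89.8 kcal/mol above the minimum at the reactant end of the path; C3-C4 is 1.61 Å long (bond order 0.77).

What remains is the number of stages on the way from reactant to product. On the shape of the path: the blind forecast that the path would run in one stage holds: the path runs in one stage.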